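Methylthio member: `CS[c:1]1o[cH:3][cH:7][cH:9]1.C1CC1[CH:4]=[O:6]>>CS[C@@:1]12O[C@@H:3]([CH:7]=[CH:9]1)[O:6][C@H:4]2C1CC1`. Methoxy member: `CO[c:1]1o[cH:3][cH:7][cH:9]1.C1CC1[CH:4]=[O:6]>>CO[C@@:1]12O[C@@H:3]([CH:7]=[CH:9]1)[O:6][C@H:4]2C1CC1`. Taken from left to right as drawn, the one reaction is a hetero-Diels-Alder reaction of a diene with a heterodienophile and so is the other.

Same in both: the partner cyclopropanecarbaldehyde, with its cyclopropyl group on C4 and its double bond between C4 and O6, and a furan ring in which C1 and C3 flank the ring oxygen, with C9 on C1 and C7 on C3. Left-hand side of each member: the substituted furan and the aldehyde, two separate molecules. Right-hand side of each: one bicyclic molecule with C1 and C3 as bridgeheads, joined by three bridges: the ring oxygen, the pair C9 and C7, and the pair C4 and O6. Two bonds form, C1-C4 and C3-O6. C4-O6 drops to a single bond. C1-C9 and C7-C3 each drop to a single bond, and C9-C7 rises to a double bond. The one group that is changed: the methylthio member has a methylthio group, bonded through sulfur, where the methoxy member has a methoxy group, bonded through oxygen. On the left-hand side this group sits on C1, the furan carbon between the ring oxygen and C9. On the right-hand side it sits on C1 again, now a bridgehead that also carries C4. So it stands directly on an atom whose bonds change.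

Two reaction energies within 1.0 kcal/mol of each other are too close to call; otherwise the more negative one is named as the lower; neither kind of energy has structures of its own: structures and harmonic frequencies are those of B3LYP-D3(BJ)/def2-SVP; what is compared throughout is the reaction energy at B3LYP-D3(BJ)/def2-SVP in the gas phase; one definition serves both members: right-hand side less left-hand side, taken between the separate, relaxed molecules of the two sides; the conditions behind a free energy are an ideal gas at 1 atm for each molecule, and 298.15 K; a product that is one molecule has less free motion than the two reactants had, and only the free energy counts that loss of entropy. The methylthio member's reaction energy in electronic energy amounts to 8.5 kcal/mol, the methoxy member's to 6.1 kcal/mol; the two differ by 2.4 kcal/mol, with the methoxy member the lower. In free energy the reaction energy of the methylthio member is 26.0 kcal/mol and that of the methoxy member 23.2 kcal/mol: the methoxy member is lower in reaction energy by 2.8 kcal/mol. The methoxy member's reaction energy less the methylthio member's equals the energy of an exchange on paper, in which the methoxy member's reaction runs forwards and the methylthio member's backwards. The shifts from electronic energy to free energy are +17.5 kcal/mol (the methylthio member) and +17.1 kcal/mol (the methoxy member); that takes the difference from -2.4 kcal/mol to -2.8 kcal/mol: a change of 0.4 kcal/mol. For 479 pairs from 470 reactions of the class, the median shift of a reaction energy is 18.9 kcal/mol in size, the median change of a difference 0.3 kcal/mol; eight in ten differences change by 0.7 kcal/mol or less; of 337 pairs with a lower member in electronic energy, that member is still the lower in free energy in 317, the other one in none, and the call is too close in 20; this pair was itself counted. For one more pair from the class, the difference in electronic energy serves as the estimate in free energy, to within 0.7 kcal/mol eight times out of ten; the ranking is kept in 317 of 337 ranked pairs; one reaction energy alone shifts by 18.9 kcal/mol in the median, at least double the 0.3 kcal/mol of a difference; what is measured is the change of the kind of energy, not the error of the harmonic treatment. In this pair the difference changes by 0.4 kcal/mol, within the rule's 0.7 kcal/mol; the ranking is the same both times: the methoxy member lies lower in electronic energy and in free energy.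

How often such an estimate holds was counted on some computed cases of the class; for further cases it may hold less often.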